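`CO[C:9]([C:3](C)=[CH2:1])=[CH2:4].FC[CH:6]=[O:8]`

Let us start with what sits on the diene. C9 carries the methoxy group, its neighbour C3 carries a methyl group, and C1 and C4 are the two methylene ends. The partner is a small aldehyde: C6 is double-bonded to O8 and bears the fluoromethyl group. We write the step on the board as `CO[C:9]([C:3](C)=[CH2:1])=[CH2:4].FC[CH:6]=[O:8]>>CO[C:9]1=[C:3](C)[CH2:1][C@H:6](CF)[O:8][CH2:4]1`. As drawn, from left to right, this step is a hetero-Diels-Alder reaction of a diene with a heterodienophile.

What must change can be read straight off the drawing. Two bonds form, C1-C6 and C4-O8, and a six-membered ring closes. C1-C3, C9-C4 and C6-O8 each drop to a single bond, and C3-C9 rises to a double bond.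

How high should the climb be? The forecaster reasoned that a strong carbon-oxygen pi bond and a wider orbital gap would demand more activation than an all-carbon case. The forecaster thought that the fluoromethyl group would lower the acceptor orbital of the carbonyl and help the step. And how far down should the product lie? The forecaster reasoned that trading two pi bonds for two sigma bonds would release energy. It argued that the strong carbonyl pi bond would keep the release below that of a carbocyclic case.

Now we need a convention. Energies are given in electronic energy at ωB97M-V/def2-TZVP//B3LYP-D3(BJ)/def2-SVP in the gas phase and a barrier is counted from the separated molecules, unless something else is named. This step's numbers are for its exo transition state. For the climb to the saddle point, the calculation gives a 26.1 kcal/mol barrier at ωB97M-V/def2-TZVP//B3LYP-D3(BJ)/def2-SVP in the gas phase, in electronic energy, above the separated molecules. The blind forecast of 23.0 kcal/mol for the barrier in electronic energy above the separated molecules at ωB97M-V/def2-TZVP//B3LYP-D3(BJ)/def2-SVP in the gas phase proved 3.1 kcal/mol too low.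

Where do we start counting? The reactant end of the path holds a complex of the two partners, a starting point of its own. That second zero carries a 29.2 kcal/mol barrier at ωB97M-V/def2-TZVP//B3LYP-D3(BJ)/def2-SVP in the gas phase, in electronic energy, above the complex of the two partners.

Next we keep the geometries and change the method. Keeping the structures of the saddle point and of the minima on both sides as B3LYP-D3(BJ)/def2-SVP gave them, the barrier in electronic energy above the separated molecules in the gas phase is 19.3 kcal/mol at B3LYP-D3(BJ)/def2-SVP, 18.3 kcal/mol at B3LYP-D3(BJ)/6-31G(d), 20.2 kcal/mol at PBE0-D3(BJ)/def2-TZVP, 24.8 kcal/mol at ωB97X-D/6-311+G(d,p) and 26.1 kcal/mol at ωB97M-V/def2-TZVP. We take the shifts one at a time, each against the level that made the geometries. In electronic energy in the gas phase, the change from B3LYP-D3(BJ)/def2-SVP to B3LYP-D3(BJ)/6-31G(d)//B3LYP-D3(BJ)/def2-SVP moves the barrier, counted from the separated molecules, by 1.0 kcal/mol: the two values count as about the same. Next on the board, in electronic energy in the gas phase, the change from B3LYP-D3(BJ)/def2-SVP to PBE0-D3(BJ)/def2-TZVP//B3LYP-D3(BJ)/def2-SVP moves the barrier, counted from the separated molecules, by 0.9 kcal/mol: the two values count as about the same. And one more swap: in electronic energy in the gas phase, the change from B3LYP-D3(BJ)/def2-SVP to ωB97X-D/6-311+G(d,p)//B3LYP-D3(BJ)/def2-SVP raises the barrier, counted from the separated molecules, by 5.5 kcal/mol.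

Last, we bring in the continuum media. The barrier, counted from the separated molecules, moves by 0.4 kcal/mol on the way from the gas phase into a conductor-like polarizable continuum model of acetonitrile, at B3LYP-D3(BJ)/def2-SVP, in electronic energy: the two values count as about the same, and the barrier, counted from the separated molecules, moves by 0.2 kcal/mol on the way from the gas phase into the SMD (solvation model based on density) continuum model of acetonitrile, at B3LYP-D3(BJ)/def2-SVP, in electronic energy: the two values count as about the same. The second solvent comes next: the barrier, counted from the separated molecules, moves by 0.2 kcal/mol on the way from the gas phase into a conductor-like polarizable continuum model of toluene, at B3LYP-D3(BJ)/def2-SVP, in electronic energy: the two values count as about the same, and the barrier, counted from the separated molecules, moves by 0.0 kcal/mol on the way from the gas phase into the SMD (solvation model based on density) continuum model of toluene, at B3LYP-D3(BJ)/def2-SVP, in electronic energy: the two values count as about the same.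

Where does the step lead? The path ends with a -22.5 kcal/mol reaction energy at ωB97M-V/def2-TZVP//B3LYP-D3(BJ)/def2-SVP in the gas phase, in electronic energy, between the minima at the two ends of the path. The geometry's own level has a -21.7 kcal/mol reaction energy at B3LYP-D3(BJ)/def2-SVP in the gas phase, in electronic energy, between the minima at the two ends of the path. We also note a -25.7 kcal/mol reaction energy at ωB97M-V/def2-TZVP//B3LYP-D3(BJ)/def2-SVP in the gas phase, in electronic energy, between the separate, relaxed molecules of the two sides. The blind forecast of -19.0 kcal/mol for the reaction energy in electronic energy between the separate, relaxed molecules of the two sides at ωB97M-V/def2-TZVP//B3LYP-D3(BJ)/def2-SVP in the gas phase proved 6.7 kcal/mol too high.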